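`C/[CH:8]=[CH:1]/[CH2:5][O:7][c:3]1cc[c:6](C(F)F)[cH:11][cH:10]1>>C[C@H:8]([CH:1]=[CH2:5])[C@@H:10]1[C:3](=[O:7])C=C[C:6](C(F)F)=[CH:11]1`

`COC(=O)O[c:6]1cc[c:3]([O:7][CH2:5]/[CH:1]=[CH:8]/C)[cH:10][cH:11]1>>COC(=O)O[C:6]1=[CH:11][C@H:10]([C@H:8](C)[CH:1]=[CH2:5])[C:3](=[O:7])C=C1`

The two reactions drawn here belong to one class: read from left to right, each is a Claisen-type [3,3]-sigmatropic rearrangement of an allyl vinyl or allyl aryl ether, sulfide or amine.

The single change: the difluoromethyl member has a difluoromethyl group on C6, and the methoxycarbonyloxy member has a methoxycarbonyloxy group on C6, attached through one of its oxygens. Everything else in the drawings stays put, labels included, which makes the notes easy to keep straight.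

Each member starts as a crotyl aryl ether. A benzene ring holds O7 on C3, and O7 links to C5, the methylene end of the crotyl chain C5, C1, C8. C8 carries the methyl group, and C10 is the ring carbon next to C3.

In both members, C10-C8 forms and O7-C5 breaks. Around those two, C3-O7 rises to a double bond, C5-C1 rises to a double bond, and C1-C8 drops to a single bond. In the ring, C10-C3 drops to a single bond, C10-C11 drops to a single bond, and C11-C6 rises to a double bond.

Where the group sits: C6 is the ring atom opposite C3, and C11 stands between C6 and C10. That puts the group on an atom outside the bond that forms and the bond that breaks, two bonds from C10.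

Each product is a cyclohexadienone with C3 as the ketone carbon. C10 bears a hydrogen and the new side chain, in which C8 holds the methyl group and a vinyl end made of C1 and C5.

Which barrier is the lower is said only for gaps over 1.0 kcal/mol; every barrier below is an electronic energy in the gas phase; the two barriers have the same kind of zero: the reactant at its lowest located minimum; one set of geometries, from B3LYP-D3(BJ)/def2-SVP, serves both levels.

The difluoromethyl member comes to a barrier of 35.7 kcal/mol at B3LYP-D3(BJ)/def2-SVP, the methoxycarbonyloxy member to one of 34.4 kcal/mol, a gap of 1.3 kcal/mol with the methoxycarbonyloxy member as the lower.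

The difluoromethyl member's barrier stands at 42.8 kcal/mol and the methoxycarbonyloxy member's at 42.2 kcal/mol at ωB97M-V/def2-TZVP; with 0.6 kcal/mol between the two, the barriers are too close to call.

Set against B3LYP-D3(BJ)/def2-SVP, ωB97M-V/def2-TZVP moves the difluoromethyl member's barrier by +7.1 kcal/mol and the methoxycarbonyloxy member's by +7.8 kcal/mol; taken as the methoxycarbonyloxy member's barrier less the difluoromethyl member's, the gap is -1.3 kcal/mol at B3LYP-D3(BJ)/def2-SVP and -0.6 kcal/mol at ωB97M-V/def2-TZVP, a move of 0.7 kcal/mol.

Among 1,459 counted pairs that 1,490 reactions of the class form, 6.2 kcal/mol is the median size of a barrier's move and 0.5 kcal/mol that of a gap's; eight of ten gaps move by 1.1 kcal/mol or less; of the 841 pairs whose gap is called at B3LYP-D3(BJ)/def2-SVP, the order at ωB97M-V/def2-TZVP is the same in 701, the reverse in 2 and too close to call in 138; this pair is one of those counted.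

If a further pair of this class is in question, the gap at B3LYP-D3(BJ)/def2-SVP carries over to ωB97M-V/def2-TZVP as it is, within 1.1 kcal/mol in eight cases of ten; against a gap's 0.5 kcal/mol, a barrier's own median move is 6.2 kcal/mol: twice as much or more; these numbers leave aside how near either level comes to the truth.

This pair's gap moves by 0.7 kcal/mol, within the allowance of 1.1 kcal/mol; the methoxycarbonyloxy member has the lower barrier at B3LYP-D3(BJ)/def2-SVP; at ωB97M-V/def2-TZVP the two are too close to call.

How often such an estimate holds was counted on some computed cases of the class; for further cases it may hold less often.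

The members are compared by their boat transition states, and the chair ones are left out.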